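Notes to self on what "the barrier" of this cycloaddition means. Start from the drawings: `C[C:6](C)=[N+:5]=[N-:3].CC(=O)[C:1](C)=[CH2:2]>>CC(=O)[C@:1]1(C)[N:3]=[N:5][C:6](C)(C)[CH2:2]1`. In `C[C:6](C)=[N+:5]=[N-:3]`, C6 carries two methyl groups and is joined to N5, which is joined to the terminal N3. In `[CH2:2]=[C:1](C)C(C)=O`, C1 carries a methyl group and the acetyl group, and C2 is a plain methylene end. The bond C6-C2 forms and the bond N3-C1 forms, so a ring closes, and the product `CC(=O)[C@@]1(C)CC(C)(C)N=N1` holds an azo unit between two carbons that have no hydrogen. At the transition state the reacting atoms form a ring of five, and the shape is s-cis.

What would one say without any numbers? The forecaster reasoned that the two methyl groups on the diazo carbon feed electron density into the three-atom unit, and it reasoned that the acetyl group makes the methylene end receptive. It thought that the acetyl group could stay conjugated with the reacting double bond in the s-cis shape. The forecaster argued that the same methyl groups get in the way of the approach, and that the methyl group on the other alkene carbon does likewise where the nitrogen arrives. Weighing these, it expected a barrier somewhat above the easiest additions of this type. For the reaction energy, the forecaster reasoned that two pi bonds are traded for two sigma bonds, which should release a lot of energy. It expected the two new quaternary centres and the lost enone conjugation to take back a part.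

Convention before any energy: barriers are counted from the separated molecules; unless something else is named they are given in electronic energy, in the gas phase, at ωB97M-V/def2-TZVP//B3LYP-D3(BJ)/def2-SVP. For this saddle point the calculation gives a 5.6 kcal/mol barrier in electronic energy above the separated molecules at ωB97M-V/def2-TZVP//B3LYP-D3(BJ)/def2-SVP in the gas phase. The blind forecast of 12.0 kcal/mol for the barrier in electronic energy above the separated molecules at ωB97M-V/def2-TZVP//B3LYP-D3(BJ)/def2-SVP in the gas phase lies 6.4 kcal/mol over the calculated value. The step as a whole has a reaction energy in electronic energy between the separate, relaxed molecules of the two sides at ωB97M-V/def2-TZVP//B3LYP-D3(BJ)/def2-SVP in the gas phase that comes to -42.3 kcal/mol. On that energy, the blind forecast of -38.0 kcal/mol for the reaction energy in electronic energy between the separate, relaxed molecules of the two sides at ωB97M-V/def2-TZVP//B3LYP-D3(BJ)/def2-SVP in the gas phase lies 4.3 kcal/mol over the calculated value.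

Now the same geometries with other levels: on the geometries optimised at B3LYP-D3(BJ)/def2-SVP, the saddle point's and those of the minima on both sides, the barrier in electronic energy above the separated molecules in the gas phase comes to 1.8 kcal/mol at B3LYP-D3(BJ)/def2-SVP, 10.4 kcal/mol at B3LYP/6-31G(d), 4.4 kcal/mol at M06-2X/6-311+G(d,p), 1.3 kcal/mol at PBE0-D3(BJ)/def2-SVP and 5.6 kcal/mol at ωB97M-V/def2-TZVP. Shifts against the geometry's own level come next. In electronic energy in the gas phase, the change from B3LYP-D3(BJ)/def2-SVP to B3LYP/6-31G(d)//B3LYP-D3(BJ)/def2-SVP raises the barrier, counted from the separated molecules, by 8.6 kcal/mol. In electronic energy in the gas phase, the change from B3LYP-D3(BJ)/def2-SVP to M06-2X/6-311+G(d,p)//B3LYP-D3(BJ)/def2-SVP raises the barrier, counted from the separated molecules, by 2.6 kcal/mol. In electronic energy in the gas phase, the change from B3LYP-D3(BJ)/def2-SVP to PBE0-D3(BJ)/def2-SVP//B3LYP-D3(BJ)/def2-SVP moves the barrier, counted from the separated molecules, by 0.5 kcal/mol, which counts as about the same.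

Then the medium, acetonitrile to begin with. Going from the gas phase to a conductor-like polarizable continuum model of acetonitrile at B3LYP-D3(BJ)/def2-SVP, in electronic energy, moves the barrier, counted from the separated molecules, by 0.7 kcal/mol, which counts as about the same. Going from the gas phase to the SMD (solvation model based on density) continuum model of acetonitrile at B3LYP-D3(BJ)/def2-SVP, in electronic energy, moves the barrier, counted from the separated molecules, by 0.6 kcal/mol, which counts as about the same. For toluene, going from the gas phase to a conductor-like polarizable continuum model of toluene at B3LYP-D3(BJ)/def2-SVP, in electronic energy, moves the barrier, counted from the separated molecules, by 0.4 kcal/mol, which counts as about the same. Going from the gas phase to the SMD (solvation model based on density) continuum model of toluene at B3LYP-D3(BJ)/def2-SVP, in electronic energy, moves the barrier, counted from the separated molecules, by 0.7 kcal/mol, which counts as about the same.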